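`C[C:2]1=[CH:3]CC[CH:7]=[CH:9]1.C[C:4]#[C:1]C#N>>C[C:2]1=[CH:9][C@@H:7]2CC[C@H:3]1[C:1](C#N)=[C:4]2C`

`N#C[C:2]1=[CH:3]CC[CH:7]=[CH:9]1.C[C:4]#[C:1]C#N>>C[C:4]1=[C:1](C#N)[C@H:3]2CC[C@@H:7]1[CH:9]=[C:2]2C#N`

Each of the two reactions drawn here, read from left to right, is a Diels-Alder reaction with an alkyne as the dienophile.

The methyl member and the cyano member share one alkyne, which carries a methyl group on C4 and a cyano group on C1. They also share one ring frame in the other partner: six carbons, with the double bonds C3-C2 and C9-C7 joined through C2-C9, and two methylene carbons linking C3 to C7. The bond changes are the same in both reactions. Two bonds form, C3-C1 and C7-C4, and no bond breaks. C3-C2 and C9-C7 each drop to a single bond, C2-C9 rises to a double bond, and C1-C4 drops to a double bond. The one group that is changed stands on C2: a methyl group in the methyl member, a cyano group in the cyano member. C2 forms no new bond; it is bonded directly to C3, which does. Each product is a bicyclic diene with C3 and C7 as bridgeheads, linked by three two-carbon bridges: C2-C9 and C1-C4, each a double bond, and the two methylene carbons. The methyl member's product bears methyl groups on C2 and C4 and a cyano group on C1; the cyano member's product bears cyano groups on C2 and C1 and a methyl group on C4.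

The two barriers have the same kind of zero: the separated molecules; the level and the medium stay the same throughout: B3LYP-D3(BJ)/def2-SVP, in the gas phase; gaps of 1.0 kcal/mol or less are left uncalled; each structure is optimised at B3LYP-D3(BJ)/def2-SVP, and the harmonic frequencies are computed on it at the same level; the free energies are for 298.15 K, each molecule taken as an ideal gas at 1 atm; two freely moving molecules have become one body at the saddle point, which trades translation and rotation for vibration, and the free energy counts this trade where the electronic energy does not.

In electronic energy the calculation gives 16.3 kcal/mol for the methyl member and 17.3 kcal/mol for the cyano member, a gap of 1.0 kcal/mol: too close to call.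

The barriers in free energy are 29.0 kcal/mol for the methyl member and 30.5 kcal/mol for the cyano member; the gap is 1.5 kcal/mol, and the lower barrier is the methyl member's.

The change from electronic energy to free energy moves the methyl member's barrier by +12.7 kcal/mol and the cyano member's by +13.2 kcal/mol: the gap (the cyano member's barrier less the methyl member's) goes from +1.0 kcal/mol to +1.5 kcal/mol and so moves by 0.5 kcal/mol.

With 97 pairs of 133 reactions of this class counted, a single barrier moves by a median of 12.4 kcal/mol, the gap of a pair by a median of 0.3 kcal/mol, signs left aside; eight of ten gaps stay within 0.7 kcal/mol; of the 62 pairs whose gap is called in electronic energy, the order in free energy is the same in 57, the reverse in none and too close to call in 5; the count takes in this pair too.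

Should a further pair of this class come up, the gap in electronic energy carries over to free energy as it is, within 0.7 kcal/mol in eight cases of ten; a barrier by itself moves by 12.4 kcal/mol in the median, at least twice as far as a gap (0.3 kcal/mol); what is counted is what the change of the kind of energy does to a pair's gap, not the error of the harmonic treatment.

With 0.5 kcal/mol, the move of this pair's gap lies within the allowance of 0.7 kcal/mol; too close to call in electronic energy, the pair's order is called in free energy: the methyl member has the lower barrier.

How often such an estimate holds was counted on some computed cases of the class; for further cases it may hold less often.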